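In `Clc1ccccc1-[c:2]1[n:4][n:3][cH:1][n:5][n:8]1.CO[C:9]#[CH:10]>>CO[C:9]1=[CH:10][C@:2]2(c3ccccc3Cl)[N:4]=[N:3][C@H:1]1[N:5]=[N:8]2` the bonds to be made are C2-C10 and C1-C9, and no pair of bonded atoms comes apart. As drawn, from left to right, this step is a Diels-Alder reaction of an azine with an alkyne.

The azine is a six-membered ring of four nitrogens and two carbons, with the nitrogens in two adjacent pairs. Its carbon C2 bears a phenyl ring with a chlorine on the carbon next to the point of attachment, and its carbon C1 bears a hydrogen. C1 and C2 stand opposite each other in the ring: C2 is bonded to N4 and N8, and C1 to N3 and N5. The alkyne partner is a small molecule with a methoxy group on C9 and a hydrogen on C10. The new bonds pair the ends crosswise to their substituents: C10, with its hydrogen, joins the aryl-bearing C2, and C9, with its methoxy group, joins C1, which bears a hydrogen.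

The product is a bicyclic molecule in which three two-atom bridges join two bridgehead carbons. C1 and C2 are these bridgeheads, and N4-N3, N8-N5 and C10-C9 are the bridges. Within the former azine ring, C2-N4, C2-N8, N3-C1 and N5-C1 each drop to a single bond, while N4-N3 and N8-N5 each rise to a double bond. The former alkyne unit, C10-C9, drops to a double bond. Each bridgehead carbon now carries four single bonds, and the drawing gives both a defined configuration.

Both levels are run on one set of geometries, from B3LYP-D3(BJ)/def2-SVP; reaction energies are differences between the separate, relaxed molecules of the two sides; the energies are electronic, in the gas phase. At M06-2X/def2-TZVP this step's reaction energy is -46.0 kcal/mol; at ωB97M-V/def2-TZVP it is -50.0 kcal/mol: the reaction energy shifts by -4.0 kcal/mol. For this class (182 counted steps), shifts run from -4.0 kcal/mol to -2.2 kcal/mol in eight cases of ten, with a median of -3.1 kcal/mol; this step, one of those counted, lies at the lower end of that span. Given a further step of the class, the estimate of the reaction energy at ωB97M-V/def2-TZVP is the value at M06-2X/def2-TZVP less 3.1 kcal/mol, usually to within 0.9 kcal/mol, as far as that span reaches from the median; the margin is on the shift between the two levels alone, not on how accurate either level is. Worked on this step, -46.0 kcal/mol less 3.1 kcal/mol makes -49.1 kcal/mol; the value computed at ωB97M-V/def2-TZVP is -50.0 kcal/mol; the two values lie 0.9 kcal/mol apart, inside the margin; taken over unchanged, the value at M06-2X/def2-TZVP would lie 4.0 kcal/mol from the one at ωB97M-V/def2-TZVP.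

How often such an estimate holds was counted on some computed cases of the class; for further cases it may hold less often.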